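What sits around the reacting atoms in `C/[C:6]([CH3:9])=[CH:4]/[CH:3]=[N:7]/c1ccc(F)cc1>>C[C:6](=[CH2:9])/[CH:4]=[CH:3]\[NH:7]c1ccc(F)cc1`? On the left, C6 carries two methyl groups, and C9 is one of them. C6 is double-bonded to C4, C4 is joined to C3, and C3 is double-bonded to N7, which bears a fluorophenyl ring. As drawn, from left to right, this step is a [1,5] sigmatropic shift of hydrogen from a methyl group, cis to the imine carbon and facing the lone pair of nitrogen, to the nitrogen of a 1-azadiene, giving a dienamine.

What has to change in the drawing? H9-N7 forms and H9-C9 breaks. C9-C6 rises to a double bond, C6-C4 drops to a single bond, C4-C3 rises to a double bond, and C3-N7 drops to a single bond.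

What could be asked of the structures alone? The forecaster reasoned that the hydrogen must travel between two distant ends of the chain over long, weak partial bonds. It reasoned that the nitrogen end should help somewhat because its lone pair should stabilise the developing charge. The forecaster mistook the methyl group, which is allylic, for an unactivated one, and expected its breaking carbon-hydrogen bond to be the costly part. For the balance of the step, the forecaster reasoned that an enamine should be less stable than its imine tautomer. It thought that the conjugation of the product should offset part of this. The terminal methylene would count against the product, and the step should run uphill.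

Before any height means anything, its terms must be fixed: unless the sentence names something else, read every energy as electronic energy at ωB97M-V/def2-TZVP on geometries from B3LYP-D3(BJ)/def2-SVP in the gas phase and every barrier as measured from the reactant at its lowest located minimum.

How high, then, is the saddle point? The calculation gives a barrier of 31.0 kcal/mol in electronic energy above the reactant at its lowest located minimum at ωB97M-V/def2-TZVP//B3LYP-D3(BJ)/def2-SVP in the gas phase. The blind forecast of 34.0 kcal/mol for the barrier in electronic energy above the reactant at its lowest located minimum at ωB97M-V/def2-TZVP//B3LYP-D3(BJ)/def2-SVP in the gas phase turned out 3.0 kcal/mol too high.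

Is that the height a vibrating molecule meets? The next kind of energy brings a barrier of 28.1 kcal/mol in electronic energy with zero-point energy above the reactant at its lowest located minimum at ωB97M-V/def2-TZVP//B3LYP-D3(BJ)/def2-SVP in the gas phase. The enthalpy of activation is the enthalpy difference between the saddle point and the reactant, and it includes vibrational and thermal terms. For this quantity the calculation has a barrier of 27.6 kcal/mol in enthalpy above the reactant at its lowest located minimum at ωB97M-V/def2-TZVP//B3LYP-D3(BJ)/def2-SVP in the gas phase.

What does free energy say? The harmonic treatment yields a barrier of 29.0 kcal/mol in free energy (harmonic, 1 atm) above the reactant at its lowest located minimum at ωB97M-V/def2-TZVP//B3LYP-D3(BJ)/def2-SVP in the gas phase. Does the handling of low modes matter? Their treatment after Grimme yields a barrier of 28.8 kcal/mol in free energy (low modes after Grimme, 1 atm) above the reactant at its lowest located minimum at ωB97M-V/def2-TZVP//B3LYP-D3(BJ)/def2-SVP in the gas phase. And the standard state? The harmonic count there shows a barrier of 29.0 kcal/mol in free energy (harmonic, 1 M) above the reactant at its lowest located minimum at ωB97M-V/def2-TZVP//B3LYP-D3(BJ)/def2-SVP in the gas phase. The low-mode count there shows a barrier of 28.8 kcal/mol in free energy (low modes after Grimme, 1 M) above the reactant at its lowest located minimum at ωB97M-V/def2-TZVP//B3LYP-D3(BJ)/def2-SVP in the gas phase.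

From where should the count start? The minimum at the reactant end of the path is a starting point of its own, and from it the calculation reaches a barrier of 29.3 kcal/mol in electronic energy above the minimum at the reactant end of the path at ωB97M-V/def2-TZVP//B3LYP-D3(BJ)/def2-SVP in the gas phase.

Where does the step lead? The path has a reaction energy that comes to 3.1 kcal/mol in electronic energy between the minima at the two ends of the path at ωB97M-V/def2-TZVP//B3LYP-D3(BJ)/def2-SVP in the gas phase. The smaller basis gives a reaction energy that comes to 2.4 kcal/mol in electronic energy between the minima at the two ends of the path at B3LYP-D3(BJ)/def2-SVP in the gas phase. The two species show a reaction energy that comes to 4.8 kcal/mol in electronic energy between the reactant and the product, each at its lowest located minimum at ωB97M-V/def2-TZVP//B3LYP-D3(BJ)/def2-SVP in the gas phase. The blind forecast of 5.0 kcal/mol for the reaction energy in electronic energy between the reactant and the product, each at its lowest located minimum at ωB97M-V/def2-TZVP//B3LYP-D3(BJ)/def2-SVP in the gas phase turned out 0.2 kcal/mol too high, which counts as a hit.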